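`COc1cccc(/[C:3]([CH3:6])=[CH:8]/[CH:5]=[O:9])c1>>COc1cccc([C:3](=[CH2:6])/[CH:8]=[CH:5]\[OH:9])c1`

`CC(C)C/[C:3]([CH3:6])=[CH:8]/[CH:5]=[O:9]>>CC(C)C[C:3](=[CH2:6])/[CH:8]=[CH:5]\[OH:9]`

The two reactions drawn here belong to one class: read from left to right, each is a [1,5] sigmatropic shift of hydrogen from a methyl group, cis to the carbonyl group, to the oxygen of an enone or enal, giving a dienol. The single change between the two structures is the group on C3: a 3-methoxyphenyl ring in the 3-methoxyphenyl member, an isobutyl chain in the isobutyl member. The rest of the two reactants is identical. Each is an aldehyde in which O9 is double-bonded to C5, C5 is joined to C8, C8 is double-bonded to C3, and C3 carries the methyl carbon C6. In both reactions H6 passes from C6 to O9: the H6-C6 bond breaks and the H6-O9 bond forms. Along the chain between these two atoms, C6-C3 rises to a double bond, C3-C8 drops to a single bond, C8-C5 rises to a double bond, and C5-O9 drops to a single bond. The changed group stands on C3, which keeps the same bond partners throughout; C3 is next to C6, the atom that loses H6. The aryl group is joined to C3 through a ring carbon, with its methoxy group meta to that carbon, and the isobutyl group is joined through its methylene carbon. Each product is a dienol: C6 is a terminal methylene carbon, and O9 is a hydroxyl oxygen on C5.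

Each structure is the one optimised at B3LYP-D3(BJ)/def2-SVP, whatever the level of its energy; either member's barrier starts from the reactant at its lowest located minimum; electronic energy and the gas phase apply to every barrier here; which barrier is the lower is said only for gaps over 1.0 kcal/mol. For the 3-methoxyphenyl member the barrier at B3LYP-D3(BJ)/def2-SVP is 26.5 kcal/mol, for the isobutyl member it is 27.5 kcal/mol; the gap, 1.0 kcal/mol, is too close to call. The barriers at B3LYP-D3(BJ)/def2-TZVP are 27.2 kcal/mol for the 3-methoxyphenyl member and 28.3 kcal/mol for the isobutyl member; the 3-methoxyphenyl member's is the lower by 1.1 kcal/mol. The change from B3LYP-D3(BJ)/def2-SVP to B3LYP-D3(BJ)/def2-TZVP moves the 3-methoxyphenyl member's barrier by +0.7 kcal/mol and the isobutyl member's by +0.8 kcal/mol; with its sign, as the isobutyl member's barrier less the 3-methoxyphenyl member's, the gap reads +1.0 kcal/mol and then +1.1 kcal/mol: a move of 0.1 kcal/mol. Taking the counted pairs of the class together, 75 pairs of 67 reactions, 1.0 kcal/mol is the median size of a barrier's move and 0.2 kcal/mol that of a gap's; eight of ten gaps move by 0.4 kcal/mol or less; among the 28 pairs with a called gap at B3LYP-D3(BJ)/def2-SVP the order is the same at B3LYP-D3(BJ)/def2-TZVP for 26, the other way round for none and too close to call for 2; this pair is among those counted. As for a further pair of this class, what the gap is at B3LYP-D3(BJ)/def2-SVP serves as the estimate at B3LYP-D3(BJ)/def2-TZVP, and eight of ten stay within 0.4 kcal/mol of that; against a gap's 0.2 kcal/mol, a barrier's own median move is 1.0 kcal/mol: twice as much or more; how true either level is lies outside these numbers. This pair's gap moves by 0.1 kcal/mol, within the allowance of 0.4 kcal/mol; the order of the two is too close to call at B3LYP-D3(BJ)/def2-SVP and called at B3LYP-D3(BJ)/def2-TZVP, with the 3-methoxyphenyl member the lower.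

How often such an estimate holds was counted on some computed cases of the class; for further cases it may hold less often.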